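Which bonds have to be made and broken in `COC(=O)C[C:8]#[N+:5][S-:7].C/[CH:2]=[CH:1]/CC#N>>COC(=O)C[C:8]1=[N:5][S:7][C@@H:1](CC#N)[C@@H:2]1C`, and what does the calculation give for its barrier?

As drawn, from left to right, this step is a 1,3-dipolar cycloaddition of a nitrile sulfide to an alkene. Two bonds have to be made: C8-C2 and S7-C1. The other two changes are changes of order: C8-N5 drops to a double bond, and C2-C1 drops to a single bond.

Take the nitrile sulfide, `COC(=O)C[C:8]#[N+:5][S-:7]`. Its reacting part is a chain of three atoms, C8, N5 and S7, with a triple bond between C8 and N5 and a single bond between N5 and S7. N5 carries a formal positive charge and S7 a formal negative charge. C8 bears a methylene group, and that methylene carries the methyl ester group. S7 is the end of the chain and bears nothing else.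

Now the alkene, `C/[CH:2]=[CH:1]/CC#N`. Its double bond joins C2 and C1, and each of these carbons bears one hydrogen. C2 also bears a methyl group. C1 bears a methylene group that carries the cyano group. As drawn, the methyl group and that methylene stand trans across the double bond.

The two ends of the three-atom chain meet the two alkene carbons in one drawn pairing: C8 with the methyl-bearing C2, and S7 with C1, the carbon that bears the cyano-carrying methylene.

In the product, `COC(=O)C[C:8]1=[N:5][S:7][C@@H:1](CC#N)[C@@H:2]1C`, the new feature is a five-membered ring of C8, N5, S7, C1 and C2, with nitrogen and sulfur as neighbours and no formal charges. C1 and C2 are now stereocentres, each with its configuration drawn.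

Both barriers are electronic energies in the gas phase, counted from the complex of the two partners, on geometries from B3LYP-D3(BJ)/def2-SVP. Counted from the separated molecules this step's barrier at M06-2X/def2-TZVP is 7.6 kcal/mol: the two first bind to a complex 9.9 kcal/mol below them, and it is from that complex that the climb to the saddle point starts; so the barriers here count from it. This step's barrier reads 17.5 kcal/mol at M06-2X/def2-TZVP and 16.5 kcal/mol at ωB97M-V/def2-TZVP, a move by -1.0 kcal/mol. That move has a median of -0.9 kcal/mol in its class (667 steps computed alike) and runs from -1.5 kcal/mol to -0.3 kcal/mol in eight of ten: this step lies inside that span. In eight of ten or more of these steps the class's median, added to the barrier at M06-2X/def2-TZVP, gave the barrier at ωB97M-V/def2-TZVP to within 0.6 kcal/mol: on a next step of the class computed alike allow for that much. This step's own sum, 16.6 kcal/mol, misses its barrier at ωB97M-V/def2-TZVP by 0.1 kcal/mol: within the allowance; taken as it is, the barrier at M06-2X/def2-TZVP misses that at ωB97M-V/def2-TZVP by 1.0 kcal/mol; this step is one of the 667 steps counted.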